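The bonds that have to break in `CCC(=O)[C@H:6]1[CH2:7][C:8](=O)[O:2]1>>CCC(=O)[CH:6]=[O:2].O=[C:8]=[CH2:7]` are C7-C6 and O2-C8. The step drawn here, read from left to right, is a [2+2] cycloreversion of a beta-lactone to a ketene and a carbonyl compound.

The starting molecule, `CCC(=O)[C@H:6]1[CH2:7][C:8](=O)[O:2]1`, holds a four-membered ring. Going round it, C6 is joined to C7, C7 to C8, C8 to O2, and O2 back to C6. C8 is the carbonyl carbon of the lactone: besides its two ring bonds it carries a doubly bonded oxygen that bears no label. C7 is a plain methylene with two hydrogens. O2 is the ring oxygen, singly bonded to both C6 and C8. C6 is the one stereocentre in the molecule, and it carries a hydrogen and a propanoyl group, a ketone carbonyl with an ethyl group beyond it.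

Two ring bonds have to go, and they lie opposite each other: C7-C6 breaks and O2-C8 breaks. The other two ring bonds stay, and each gains a second bond: C7-C8 rises to a double bond and C6-O2 rises to a double bond. The hydrogen and the propanoyl group stay on C6, the two hydrogens stay on C7, and the unlabelled oxygen stays on C8.

Two molecules come away from the ring. In `CCC(=O)[CH:6]=[O:2]`, C6 is now an aldehyde carbon with O2 as its carbonyl oxygen, right beside the ketone of the propanoyl group, and the stereocentre is gone. In `O=[C:8]=[CH2:7]`, the ketene, C8 is doubly bonded to both C7 and its unlabelled oxygen, and C7 is a methylene end.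

Barriers from the reactant at its lowest located minimum, in electronic energy, in the gas phase, on geometries optimised at B3LYP-D3(BJ)/def2-SVP. From M06-2X/def2-TZVP to ωB97M-V/def2-TZVP this step's barrier goes from 59.0 kcal/mol to 59.1 kcal/mol: by +0.1 kcal/mol. The 161 steps of its class computed alike show +0.7 kcal/mol in the median for that change, eight of ten between +0.1 kcal/mol and +1.6 kcal/mol: this step lies at the lower edge of that span. The barrier at M06-2X/def2-TZVP with the class's median added came within 0.9 kcal/mol of the barrier at ωB97M-V/def2-TZVP in eight of ten or more of these steps: allow for as much on a next step of the class. For this step the sum is 59.7 kcal/mol and the barrier at ωB97M-V/def2-TZVP 59.1 kcal/mol: 0.6 kcal/mol apart, within the allowance.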